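Which bonds change in `O=S(=O)(c1ccccc1)[N:8]=[N+:2]=[N-:5].CC(=O)[C:3]#[CH:7]>>CC(=O)[c:3]1[n:8](S(=O)(=O)c2ccccc2)[n:2][n:5][cH:7]1`, between which atoms, and what stands at each reacting atom?

The step drawn here, read from left to right, is a 1,3-dipolar cycloaddition of an azide to an alkyne.

Two bonds have to be made, N8-C3 and N5-C7, and none of the drawn bonds has to be broken outright. The azide is benzenesulfonyl azide, `[N-:5]=[N+:2]=[N:8]S(=O)(=O)c1ccccc1`: a chain of three nitrogens in which N8 is bonded to the sulfur of the sulfonyl group, N2 in the middle carries the formal positive charge, and N5 at the free end carries the formal negative charge. That sulfur also bears two oxygens and a phenyl ring. The alkyne is a methyl ketone, `[CH:7]#[C:3]C(C)=O`, with a triple bond between C3 and C7. C3 bears the acetyl group through its carbonyl carbon, and C7 bears a hydrogen. The drawing pairs the ends in one way: N8, the nitrogen with the sulfonyl group, is joined to C3, the carbon with the acetyl group, and N5 is joined to C7, the carbon with the hydrogen. In the product, `CC(=O)[c:3]1[cH:7][n:5][n:2][n:8]1S(=O)(=O)c1ccccc1`, the new bonds close a five-membered ring of three nitrogens and two carbons, and no formal charge is left on it. The sulfonyl group on N8 and the acetyl group on C3 now stand on neighbouring ring atoms, and C7 bears its hydrogen and N5.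

Measured from the separated molecules, the two barriers share one level, B3LYP-D3(BJ)/def2-SVP in the gas phase, which also gave geometries and harmonic frequencies; in this class two molecules meet at the saddle point. The zero-point energy is the vibrational energy left at absolute zero; the saddle point's share less the starting point's is added to the electronic barrier. For this step the calculation gives 8.0 kcal/mol in electronic energy and 8.9 kcal/mol with zero-point energy: its correction is +0.9 kcal/mol. In the 177 steps counted for this class the median correction is +0.7 kcal/mol, four in five from +0.5 kcal/mol to +0.9 kcal/mol; this step's correction lies at the upper end of that range. To estimate a further step of this class, add 0.7 kcal/mol to its electronic barrier and expect to be within 0.2 kcal/mol, as for at least four in five counted steps. The rule's answer for this step is 8.7 kcal/mol, the calculated barrier 8.9 kcal/mol; they part by 0.2 kcal/mol: inside the margin. On the same geometries the more reliable ωB97M-V/def2-TZVP gives this step an electronic barrier of 16.0 kcal/mol.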